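A student asks: when someone quotes the barrier of a step, which number do they mean?

Let us take one step and go through it slowly: `[SH-:9].C[S@+:2](CC1CC1)[CH3:8]>>[SH:9][CH3:8].C[S:2]CC1CC1`. On the left stand two charged partners. S9 is a sulfur with one hydrogen and a negative formal charge. S2 is a sulfur with a positive formal charge and three carbon groups: a plain methyl group, the methyl group whose carbon is C8, and a methylene that links S2 to a three-membered carbon ring. C8 carries three hydrogens and S2. Reading across the arrow, S9-C8 forms and C8-S2 breaks. On the right, S9 holds C8 and its own hydrogen, and S2 is neutral with two carbon groups left. The step drawn here, read from left to right, is a bimolecular nucleophilic substitution at an onium salt by an anion.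

One saddle point lies between these two sides. How high is it? Counted from where? How much does the answer move with the level of theory? And where does the step end?

Start with the ground rules. Unless the sentence names something else, read every energy as electronic energy at ωB97M-V/def2-TZVP on geometries from B3LYP-D3(BJ)/ma-def2-SVP (with p functions on hydrogen) in a conductor-like polarizable continuum model of acetonitrile and every barrier as measured from the separated molecules; the geometries were optimised in that medium too. On those terms the calculation finds a 17.4 kcal/mol barrier above the separated molecules, in electronic energy at ωB97M-V/def2-TZVP//B3LYP-D3(BJ)/ma-def2-SVP (with p functions on hydrogen) in a conductor-like polarizable continuum model of acetonitrile.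

Two partners offer two starting points: the separated molecules and the complex that they form. That complex is the minimum at the reactant end of the path. What does the count look like from there? The same saddle point carries a 23.6 kcal/mol barrier above the complex of the two partners, in electronic energy at ωB97M-V/def2-TZVP//B3LYP-D3(BJ)/ma-def2-SVP (with p functions on hydrogen) in a conductor-like polarizable continuum model of acetonitrile. How far apart do the two zeros lie at the level of the geometries? Counted from the complex of the two partners the barrier in electronic energy at B3LYP-D3(BJ)/ma-def2-SVP (with p functions on hydrogen) in a conductor-like polarizable continuum model of acetonitrile is 4.7 kcal/mol higher than counted from the separated molecules. Keep basis-set superposition in mind: with a double-zeta basis, partners that sit close use each other's basis functions, so the complex and the saddle point both come out a few kcal/mol too low relative to the separated molecules.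

Now hold the geometries still and change only the method behind the energies. With four levels side by side, the barrier in electronic energy above the separated molecules in a conductor-like polarizable continuum model of acetonitrile, always with the saddle point and the minima on both sides as optimised at B3LYP-D3(BJ)/ma-def2-SVP (with p functions on hydrogen), comes to 13.2 kcal/mol at B3LYP-D3(BJ)/ma-def2-SVP (with p functions on hydrogen), 14.4 kcal/mol at PBE0-D3(BJ)/def2-TZVP, 18.7 kcal/mol at ωB97X-D/def2-TZVP and 17.4 kcal/mol at ωB97M-V/def2-TZVP.

Where does the step lead, then? The step has a reaction energy that comes to -16.1 kcal/mol between the minima at the two ends of the path, in electronic energy at ωB97M-V/def2-TZVP//B3LYP-D3(BJ)/ma-def2-SVP (with p functions on hydrogen) in a conductor-like polarizable continuum model of acetonitrile. The path shows a reaction energy that comes to -14.3 kcal/mol between the minima at the two ends of the path, in electronic energy at B3LYP-D3(BJ)/ma-def2-SVP (with p functions on hydrogen) in a conductor-like polarizable continuum model of acetonitrile.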